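Let us look at what sits on the reacting atoms in `C1CCC([c:8]2[n:3][n:1][cH:10][n:5][n:11]2)C1.C[C:2]#[CH:6]>>C[C:2]1=[CH:6][C@@H:10]2[N:1]=[N:3][C@@:8]1(C1CCCC1)[N:11]=[N:5]2`: a cyclopentyl group on C8, a hydrogen on C10, a methyl group on C2 and a hydrogen on C6. C8 and C10 belong to a six-membered ring, linked through N3 and N1 on one side and through N11 and N5 on the other. Two bonds form, C10-C6 and C8-C2, and the product carries N1-N3 and N5-N11 as double bonds. The step drawn here, read from left to right, is a Diels-Alder reaction of an azine with an alkyne.

What might we say from the structures alone? The forecaster reasoned that the cyclopentyl group would make the ring a little less eager to react. It argued that propyne should be a poor partner, with a stiff triple bond and only a mild donor in its methyl group. The forecaster concluded that both points should push the barrier up. The forecaster reasoned that two strong sigma bonds would replace one pi bond of the alkyne. It thought the ring would start high in energy. It expected a markedly downhill reaction.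

We fix our terms first: energies are given in electronic energy at ωB97M-V/def2-TZVP//B3LYP-D3(BJ)/def2-SVP in the gas phase and a barrier is counted from the separated molecules, unless something else is named. For this saddle point the calculation finds a barrier of 19.7 kcal/mol at ωB97M-V/def2-TZVP//B3LYP-D3(BJ)/def2-SVP in the gas phase, in electronic energy, above the separated molecules. On the height of that climb, the blind forecast of 27.0 kcal/mol for the barrier in electronic energy above the separated molecules at ωB97M-V/def2-TZVP//B3LYP-D3(BJ)/def2-SVP in the gas phase proved 7.3 kcal/mol too high.

Now we walk through the kinds of energy, starting from that bare electronic value. Zero-point energy brings us to a barrier of 21.1 kcal/mol at ωB97M-V/def2-TZVP//B3LYP-D3(BJ)/def2-SVP in the gas phase, in electronic energy with zero-point energy, above the separated molecules. In enthalpy we read a barrier of 20.2 kcal/mol at ωB97M-V/def2-TZVP//B3LYP-D3(BJ)/def2-SVP in the gas phase, in enthalpy, above the separated molecules. The harmonic free energy gives a barrier of 33.8 kcal/mol at ωB97M-V/def2-TZVP//B3LYP-D3(BJ)/def2-SVP in the gas phase, in free energy (harmonic, 1 atm), above the separated molecules. Treating the low modes after Grimme, we have a barrier of 33.6 kcal/mol at ωB97M-V/def2-TZVP//B3LYP-D3(BJ)/def2-SVP in the gas phase, in free energy (low modes after Grimme, 1 atm), above the separated molecules.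

A standard state names the reference pressure or concentration at which a free energy is quoted, and for dissolved species the reference is a concentration rather than a pressure of gas. Moving the harmonic free energy to the molar standard state, we get a barrier of 31.9 kcal/mol at ωB97M-V/def2-TZVP//B3LYP-D3(BJ)/def2-SVP in the gas phase, in free energy (harmonic, 1 M), above the separated molecules. With the low modes treated after Grimme as well, we arrive at a barrier of 31.7 kcal/mol at ωB97M-V/def2-TZVP//B3LYP-D3(BJ)/def2-SVP in the gas phase, in free energy (low modes after Grimme, 1 M), above the separated molecules.

Next, the zero of the count. The two partners can also be counted from the complex they form, the minimum at the reactant end of the path. From that complex the calculation has a barrier of 25.0 kcal/mol at ωB97M-V/def2-TZVP//B3LYP-D3(BJ)/def2-SVP in the gas phase, in electronic energy, above the complex of the two partners. In the low-mode free energy at the molar standard state, the same zero carries a barrier of 27.7 kcal/mol at ωB97M-V/def2-TZVP//B3LYP-D3(BJ)/def2-SVP in the gas phase, in free energy (low modes after Grimme, 1 M), above the complex of the two partners.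

Where does the step lead? The two sides show a reaction energy of -39.1 kcal/mol at ωB97M-V/def2-TZVP//B3LYP-D3(BJ)/def2-SVP in the gas phase, in electronic energy, between the separate, relaxed molecules of the two sides. The blind forecast of -36.0 kcal/mol for the reaction energy in electronic energy between the separate, relaxed molecules of the two sides at ωB97M-V/def2-TZVP//B3LYP-D3(BJ)/def2-SVP in the gas phase proved 3.1 kcal/mol too high. The path itself has a reaction energy of -33.4 kcal/mol at ωB97M-V/def2-TZVP//B3LYP-D3(BJ)/def2-SVP in the gas phase, in electronic energy, between the minima at the two ends of the path. We also find a reaction energy of -32.0 kcal/mol at B3LYP-D3(BJ)/def2-SVP in the gas phase, in electronic energy, between the minima at the two ends of the path.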